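Begin with what the forecaster had: the structures, the bonds that change, the level, the medium and what was asked. It had no number from the calculation. You start from the same place. Look at the reaction as drawn: `[CH3:3][OH:6].COC[C:9](CC(C)C)=[O:8]>>[CH2:3]=[O:6].COC[C@H:9](CC(C)C)[OH:8]`. As drawn, from left to right, this step is an uncatalysed transfer of two hydrogens from an alcohol to a carbonyl group. Partner A is `[CH3:3][OH:6]`, which bears H6, H3, C3 and O6, and partner B is `COC[C:9](=[O:8])CC(C)C`, which bears O8 and C9.

What changes? Read the labels. H3 leaves C3 for C9, and H6 leaves O6 for O8. Bonds H3-C9 and H6-O8 form, while H3-C3 and O6-H6 break. C3-O6 rises to a double bond, and C9-O8 drops to a single bond.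

How high would you put the barrier? The forecaster reasoned that O8 would be a weak proton acceptor with no metal to polarise the carbonyl. It thought that C3 would be a poor hydride donor. The forecaster concluded that the two transfers would have to be tightly coupled. It expected the methoxymethyl group to make C9 a somewhat better hydride acceptor than a plain dialkyl ketone. The forecaster judged that this would lower the barrier slightly. From these points the forecaster guessed a figure for the barrier above the complex.

And the shape of the transition state? The forecaster expected the step to be close to neutral. It reasoned that a concerted cyclic step of that kind should have a central transition state. Where should H6 stand? The forecaster pictured H6 roughly midway between O6 and O8. It expected H6-O8 to be slightly shorter than O6-H6, and it guessed a length for each.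

Now to the calculation. Barriers are counted from the complex of the two partners; unless something else is named they are given in free energy (low modes after Grimme, 1 M), in the gas phase, at ωB97M-V/def2-TZVP//B3LYP-D3(BJ)/def2-SVP. How much does it cost to bend the partners into shape? The electronic distortion energy of partner B at B3LYP-D3(BJ)/def2-SVP in the gas phase, 16.6 kcal/mol, is smaller than that of partner A, 52.7 kcal/mol. Against that cost you have an electronic interaction energy of -47.0 kcal/mol between the two distorted partners at the transition state at B3LYP-D3(BJ)/def2-SVP in the gas phase. The 52.7 kcal/mol of electronic energy to distort partner A, the 16.6 kcal/mol of electronic energy to distort partner B and the electronic interaction energy of -47.0 kcal/mol between them add up to the barrier of 22.3 kcal/mol in electronic energy above the separated molecules at B3LYP-D3(BJ)/def2-SVP in the gas phase. For the step itself the calculation arrives at a barrier of 36.1 kcal/mol in free energy (low modes after Grimme, 1 M) above the complex of the two partners at ωB97M-V/def2-TZVP//B3LYP-D3(BJ)/def2-SVP in the gas phase. The blind forecast of 43.0 kcal/mol for the barrier in free energy (low modes after Grimme, 1 M) above the complex of the two partners at ωB97M-V/def2-TZVP//B3LYP-D3(BJ)/def2-SVP in the gas phase lies 6.9 kcal/mol over the calculated value.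

Next, where do the hydrogens stand? Take H6: the optimised structure has an H6-O8 distance of 1.15 Å at the transition state. The forecast of 1.20 Å for H6-O8 is 0.05 Å longer than the calculated value and counts as a hit. On the side of O6, the computed structure has an O6-H6 distance of 1.24 Å. The forecast of 1.22 Å for O6-H6 is 0.02 Å shorter than the calculated value and counts as a hit. Now take H3, between the two carbons: you find an H3-C3 distance of 1.33 Å and an H3-C9 distance of 1.34 Å. This saddle point has a single imaginary frequency of 1416i cm-1.

How does charge move? By bond order is meant the Wiberg bond order in the IAO basis, by charge the IAO charge, at B3LYP-D3(BJ)/def2-SVP. Look at the frontier orbitals: the gap from the HOMO of partner B to the LUMO of partner A at B3LYP-D3(BJ)/def2-SVP, 8.1 eV, is larger than the gap from the HOMO of partner A to the LUMO of partner B at B3LYP-D3(BJ)/def2-SVP, 6.7 eV. Then look at the charge itself: partner A has given up 0.19 e of charge at the transition state, and partner B has taken up 0.19 e of charge at the transition state. And the atoms? On C3 you read -0.16 e on C3 at the reactant end of the path and 0.01 e on C3 at the transition state. On C9 you read 0.40 e on C9 at the reactant end of the path and 0.27 e on C9 at the transition state.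

What about the two carbon-oxygen bonds? The calculation has a bond order of 1.35 for C3-O6 and a bond order of 1.26 for C9-O8. Now ask how far the four bonds that form or break have come. H3-C9 has covered 48% of the way to its product bond order, and H3-C3 has covered 50% of the way to its product bond order. H6-O8 has covered 54% of the way to its product bond order, and O6-H6 has covered 54% of the way to its product bond order. The four forming and breaking bonds have made 52% of their change in bond order on average. Their balance comes out as a synchronicity of 0.97 at the transition state. The blind forecast that the transition state would be central holds: the transition state is central.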